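`CS[C:2]([O:6][CH2:1][C:7](C(F)F)=[CH2:3])=[S:8]`

Notes to self, sorting out what "the barrier" means for this one. C2 carries a methylthio group, is double-bonded to S8 and is single-bonded to O6. O6 leads on to the methylene carbon C1, and C1 sits on C7. C7 bears the difluoromethyl group and the methylene end C3, joined to it by the double bond. The reaction as drawn: `CS[C:2]([O:6][CH2:1][C:7](C(F)F)=[CH2:3])=[S:8]>>CS[C:2](=[O:6])[S:8][CH2:3][C:7](C(F)F)=[CH2:1]`. Reading left to right, S8-C3 forms and O6-C1 breaks; C2-O6 rises to a double bond, S8-C2 drops to a single bond, C1-C7 rises to a double bond and C7-C3 drops to a single bond. As drawn, from left to right, this step is a concerted [3,3] rearrangement of an O-allylic thiono compound to the S-allylic thiolo compound. The saddle point to look at has the six reacting atoms C1, O6, C2, S8, C3 and C7 in a ring, in a boat shape.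

From the structures one would expect the main gain to be the swap of a weak carbon-sulfur double bond for a strong carbon-oxygen double bond. The forecaster reasoned that trading a carbon-oxygen single bond for a weaker carbon-sulfur single bond would offset part of that gain, and that the balance should be downhill. The forecaster judged that the difluoromethyl group should have a small effect on both barrier and reaction energy. The forecaster reasoned that the methylthio group would raise the barrier somewhat against an ester-like system without it. The forecaster reasoned that a boat should cost a penalty above a chair, and it expected the barrier to land at the chair value plus that penalty.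

Now the numbers: energies are given in electronic energy at ωB97M-V/def2-TZVP//B3LYP-D3(BJ)/def2-SVP in the gas phase, unless something else is named, and a barrier is counted from the reactant at its lowest located minimum. The starting point is a barrier of 29.1 kcal/mol in electronic energy above the reactant at its lowest located minimum at ωB97M-V/def2-TZVP//B3LYP-D3(BJ)/def2-SVP in the gas phase. On the height of the climb, the blind forecast of 33.0 kcal/mol for the barrier in electronic energy above the reactant at its lowest located minimum at ωB97M-V/def2-TZVP//B3LYP-D3(BJ)/def2-SVP in the gas phase lies 3.9 kcal/mol over the calculated value.

Same saddle point, other kinds of energy. Next along the line comes a barrier of 27.4 kcal/mol in electronic energy with zero-point energy above the reactant at its lowest located minimum at ωB97M-V/def2-TZVP//B3LYP-D3(BJ)/def2-SVP in the gas phase. Enthalpy brings a barrier of 27.3 kcal/mol in enthalpy above the reactant at its lowest located minimum at ωB97M-V/def2-TZVP//B3LYP-D3(BJ)/def2-SVP in the gas phase.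

The free energy of activation is the difference in free energy between the saddle point and the reactant, the quantity that enters a rate expression.

The harmonic treatment gives a barrier of 28.0 kcal/mol in free energy (harmonic, 1 atm) above the reactant at its lowest located minimum at ωB97M-V/def2-TZVP//B3LYP-D3(BJ)/def2-SVP in the gas phase. A separate treatment of the low modes gives a barrier of 27.8 kcal/mol in free energy (low modes after Grimme, 1 atm) above the reactant at its lowest located minimum at ωB97M-V/def2-TZVP//B3LYP-D3(BJ)/def2-SVP in the gas phase. The molar standard state in the harmonic treatment brings a barrier of 28.0 kcal/mol in free energy (harmonic, 1 M) above the reactant at its lowest located minimum at ωB97M-V/def2-TZVP//B3LYP-D3(BJ)/def2-SVP in the gas phase. The same standard state with the low modes treated apart brings a barrier of 27.8 kcal/mol in free energy (low modes after Grimme, 1 M) above the reactant at its lowest located minimum at ωB97M-V/def2-TZVP//B3LYP-D3(BJ)/def2-SVP in the gas phase.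

Now where the step leads. The step ends at a -14.4 kcal/mol reaction energy in electronic energy between the minima at the two ends of the path at ωB97M-V/def2-TZVP//B3LYP-D3(BJ)/def2-SVP in the gas phase. The path also shows a -12.3 kcal/mol reaction energy in electronic energy between the minima at the two ends of the path at B3LYP-D3(BJ)/def2-SVP in the gas phase. Then comes a -15.8 kcal/mol reaction energy in electronic energy between the separate, relaxed molecules of the two sides at ωB97M-V/def2-TZVP//B3LYP-D3(BJ)/def2-SVP in the gas phase. The blind forecast of -14.0 kcal/mol for the reaction energy in electronic energy between the separate, relaxed molecules of the two sides at ωB97M-V/def2-TZVP//B3LYP-D3(BJ)/def2-SVP in the gas phase lies 1.8 kcal/mol over the calculated value and counts as a hit.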